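`CO[CH:8]=[CH2:2].O=[N+]([O-])c1ccc([C:9](=[O:3])[O:1][OH:6])cc1>>CO[C@H:8]1[CH2:2][O:6]1.O=[N+]([O-])c1ccc([C:9]([OH:3])=[O:1])cc1`

`N#C[CH:8]=[CH2:2].O=[N+]([O-])c1ccc([C:9](=[O:3])[O:1][OH:6])cc1>>N#C[C@H:8]1[CH2:2][O:6]1.O=[N+]([O-])c1ccc([C:9]([OH:3])=[O:1])cc1`

The pair shown is made of two reactions of a single class: from left to right as drawn, an epoxidation of an alkene by a peracid (the Prilezhaev reaction) each time.

One group separates the two reactions: the methoxy member carries a methoxy group on C8 of its alkene, and in the cyano member a cyano group stands in that place. The left-hand side of each reaction holds two molecules, the alkene and the peracid, and the peracid is the same molecule in both members. Its ring bears a nitro group and, opposite that, C9, which carries O3 and the chain O1, O6, H6. The right-hand side also holds two molecules: an epoxide, whose three-membered ring is made of C2, C8 and O6, and a carboxylic acid with the former H6 on O3.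

The right-hand side has three bonds that the left-hand side lacks: C2-O6, C8-O6 and H6-O3. Two bonds of the left-hand side are gone: O6-H6 and O6-O1. C2-C8 drops to a single bond, C9-O3 drops to a single bond, and O1-C9 rises to a double bond.

The changed group sits directly on an atom whose bonds change. On the left-hand side it is bonded to C8 of the alkene, and on the right-hand side to C8 of the epoxide ring. The methoxy group is attached through its oxygen, the cyano group through its carbon.

The structures of reactants and products were optimised once, at B3LYP-D3(BJ)/def2-SVP, and both levels use them; either member's reaction energy is a difference between the separate, relaxed molecules of the two sides: right-hand side less left-hand side; what is compared throughout is the electronic reaction energy in the gas phase; which member has the lower, that is the more negative, reaction energy is said only for differences above 1.0 kcal/mol.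

Taken at M06-2X/def2-TZVP, the reaction energy is -53.5 kcal/mol in the methoxy member's case and -49.4 kcal/mol in the cyano member's, so that the methoxy member lies 4.1 kcal/mol lower.

At ωB97M-V/def2-TZVP, -50.6 kcal/mol is computed as the reaction energy of the methoxy member, -45.9 kcal/mol as that of the cyano member: a difference of 4.7 kcal/mol, and the methoxy member lies lower.

Subtracting the methoxy member's reaction energy from the cyano member's gives the energy of a formal exchange: the cyano member's reaction forwards, the methoxy member's backwards.

Putting ωB97M-V/def2-TZVP in place of M06-2X/def2-TZVP shifts the methoxy member's reaction energy by +2.9 kcal/mol and the cyano member's by +3.5 kcal/mol; the difference reads +4.1 kcal/mol at M06-2X/def2-TZVP and +4.7 kcal/mol at ωB97M-V/def2-TZVP and so changes by 0.6 kcal/mol.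

In this class, where 570 pairs of 412 reactions are counted, this change of level shifts a reaction energy by 3.1 kcal/mol and the difference within a pair by 0.1 kcal/mol, median sizes; in eight pairs out of ten the difference changes by at most 0.4 kcal/mol; a lower member can be named at M06-2X/def2-TZVP in 315 pairs: at ωB97M-V/def2-TZVP the same member is lower in 292, the other in none, and the call is too close in 23; this pair was itself counted.

If a further pair from the class is to be judged, take the difference as it stands at M06-2X/def2-TZVP and use that value at ωB97M-V/def2-TZVP: eight pairs out of ten stay within 0.4 kcal/mol; the ranking is kept in 292 of 315 ranked pairs; single reaction energies are shifted at least twice as much, 3.1 kcal/mol against 0.1 kcal/mol in the median; the 0.4 kcal/mol reflects how the differences scatter, not how accurate either level is.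

In this pair the difference changes by 0.6 kcal/mol, outside the rule's 0.4 kcal/mol; and the methoxy member keeps the lower reaction energy from M06-2X/def2-TZVP to ωB97M-V/def2-TZVP.

How often such an estimate holds was counted on some computed cases of the class; for further cases it may hold less often.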